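Look at the two dienes as drawn before you think about any energy. The hydrogen member is `[CH2:8]=[CH:2][C:7](O)=[C:4](C)C` and the hydroxy member is `[CH2:8]=[C:2](O)[C:7](O)=[C:4](C)C`. In both, C4 bears two methyl groups, C7 bears a hydroxy group, and C8 is a methylene end. What has to happen? The new bond C4-C8 forms and closes a ring of four atoms, C7-C4 drops to a single bond, C7-C2 rises to a double bond, and C2-C8 drops to a single bond. Written out for the hydrogen member, that is `C[C:4](C)=[C:7](O)[CH:2]=[CH2:8]>>C[C:4]1(C)[CH2:8][CH:2]=[C:7]1O`.

Where does the one change sit? On C2, which carries hydrogen in one case and a hydroxy group in the other. C2 is the neighbour of C8 and takes no part in the new bond itself.

What would one expect from the structures alone? The forecaster reasoned that a hydroxy group on C2 would feed electron density into the C2-C8 double bond, and that a bond weakened in this way should cost less to twist toward C4. It reasoned further that the two hydroxy groups on C2 and C7 would lean toward each other along the ring's edge and steady the transition state. The forecaster judged that these effects would outweigh the comfort that the extra group might give the open diene. The hydroxy member was expected to close over the lower barrier by a small gap.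

Now you need energies, and a convention for them: barriers are counted from the minimum at the reactant end of the path; unless something else is named they are given in electronic energy, in the gas phase, at ωB97M-V/def2-TZVP//B3LYP-D3(BJ)/def2-SVP. For this pair the calculation gives that the barrier in electronic energy above the minimum at the reactant end of the path at ωB97M-V/def2-TZVP//B3LYP-D3(BJ)/def2-SVP in the gas phase of the hydroxy member lies 1.4 kcal/mol above that of the hydrogen member. On which member closes over which barrier: the blind forecast that the hydroxy member would have the lower barrier does not hold: the barrier in electronic energy above the minimum at the reactant end of the path at ωB97M-V/def2-TZVP//B3LYP-D3(BJ)/def2-SVP in the gas phase for the hydrogen member, 43.5 kcal/mol, is lower than that for the hydroxy member, 44.9 kcal/mol. On the size of the gap: the blind forecast of 2.0 kcal/mol for the gap by which the hydroxy member would lie below the other, both barriers taken in electronic energy above the minimum at the reactant end of the path at ωB97M-V/def2-TZVP//B3LYP-D3(BJ)/def2-SVP in the gas phase, came out 3.4 kcal/mol too large.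

How far has the new bond come at each transition state? A word on the measure: by bond order is meant the Wiberg bond order in the IAO basis, at B3LYP-D3(BJ)/def2-SVP. The calculation finds that the share of its change in bond order that C4-C8 has made at the transition state of the hydrogen member, 53%, and that at the transition state of the hydroxy member, 53%, are about the same, and the transition state is central in both members. And where does each closure end? By the calculation, the reaction energy in electronic energy between the minima at the two ends of the path at ωB97M-V/def2-TZVP//B3LYP-D3(BJ)/def2-SVP in the gas phase for the hydroxy member, 6.6 kcal/mol, is higher than that for the hydrogen member, 2.1 kcal/mol.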